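`O=c1o[cH:6][cH:8][cH:3][cH:1]1.C[Si](C)(C)O[CH:4]=[CH2:9]>>C[Si](C)(C)O[C@@H:4]1[C@@H:6]2OC(=O)[C@@H:1]([CH:3]=[CH:8]2)[CH2:9]1`

`O=c1o[cH:6][cH:8][cH:3][cH:1]1.N#Cc1ccc([CH:4]=[CH2:9])cc1>>N#Cc1ccc([C@@H:4]2[C@@H:6]3OC(=O)[C@@H:1]([CH:3]=[CH:8]3)[CH2:9]2)cc1`

Read from left to right, both reactions drawn here are of one class: each is a Diels-Alder reaction of a 2-pyrone with an alkene.

Same in both: the pyrone partner and an alkene with one group on it. The pyrone is a six-membered ring of five carbons and one oxygen, with the carbonyl carbon bonded to that ring oxygen. Going round from the carbonyl carbon: C1, C3, C8, C6, then the ring oxygen. The alkene is C9-C4, with C9 the methylene end and C4 the carbon that carries the group.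

The bond changes are also the same in both reactions. Two bonds form: C1-C9 and C6-C4. So the methylene end joins the pyrone carbon beside the carbonyl, and the substituted alkene carbon joins the pyrone carbon beside the ring oxygen. No bond breaks as drawn. C9-C4, C1-C3 and C8-C6 each drop to a single bond, and C3-C8 rises to a double bond.

The one change is the group on C4. In the trimethylsiloxy member, C4 carries an oxygen, and that oxygen carries a silicon with three methyl groups. In the 4-cyanophenyl member, C4 carries a benzene ring directly, with a cyano group on the ring position opposite the attachment point. In both members the group sits right on an atom that gains a bond, C4 of the new C6-C4 bond.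

Each product is a bridged bicyclic lactone with C1 and C6 as bridgeheads. Three bridges link them: C3-C8, the C9-C4 unit holding the group, and the carbonyl carbon with the ring oxygen.

No lower barrier is named where the two lie within 1.0 kcal/mol; electronic energy and the level B3LYP-D3(BJ)/def2-SVP apply to every barrier here; one set of geometries, from the gas phase, serves both media; the zero of both barriers is the separated molecules.

In the gas phase, the trimethylsiloxy member has a barrier of 17.1 kcal/mol and the 4-cyanophenyl member one of 14.8 kcal/mol; the 4-cyanophenyl member's is the lower by 2.3 kcal/mol.

In a conductor-like polarizable continuum model of acetonitrile the barrier is 19.6 kcal/mol for the trimethylsiloxy member and 15.4 kcal/mol for the 4-cyanophenyl member, a gap of 4.2 kcal/mol with the 4-cyanophenyl member as the lower.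

Going from the gas phase to the conductor-like model of acetonitrile, the barrier of the trimethylsiloxy member moves by +2.5 kcal/mol, that of the 4-cyanophenyl member by +0.6 kcal/mol; the gap, the 4-cyanophenyl member's barrier less the trimethylsiloxy member's, goes from -2.3 kcal/mol to -4.2 kcal/mol: a move of 1.9 kcal/mol.

Among 178 counted pairs that 125 reactions of the class form, a single barrier moves by a median of 0.6 kcal/mol, the gap of a pair by a median of 0.7 kcal/mol, signs left aside; eight of ten gaps stay within 1.2 kcal/mol; 128 of the pairs have a gap that is called in the gas phase: in the conductor-like model of acetonitrile the order is kept in 111 of these, turned round in none and too close to call in 17; the count takes in this pair too.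

Where a further pair of the class comes in, the estimate of the gap in the conductor-like model of acetonitrile is the gap in the gas phase, to within 1.2 kcal/mol in eight cases of ten; a barrier by itself moves by 0.6 kcal/mol in the median, no further than a gap (0.7 kcal/mol); the 1.2 kcal/mol comes from the spread of the gaps' moves and says nothing of the error of the continuum model.

For this pair the gap's move is 1.9 kcal/mol: beyond the 1.2 kcal/mol that covers eight cases of ten; the order of the two holds, with the 4-cyanophenyl member the lower in the gas phase as in the conductor-like model of acetonitrile.

How often such an estimate holds was counted on some computed cases of the class; for further cases it may hold less often.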